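Which bonds have to be made and broken in `C[C:5]1(C)[C:3](=[O:2])NO[CH2:7]1>>C[C:5]1(C)[O:2][C:3]12NO[CH2:7]2`, and what barrier does the calculation give for that change?

The steps classed with this one are steps that start from one molecule, taken from two public data sets and computed anew; they share one pattern of bonds with it: a carbon-carbon bond forms, a carbon-oxygen bond forms, a carbon-carbon bond breaks and a carbon-oxygen double bond becomes a single bond. For the class it counts which bonds change and which of them share an atom, nothing else in the molecule; no member has more than 10 non-hydrogen atoms.

Here C7-C3 forms, C5-O2 forms, C5-C7 breaks, and C3-O2 drops to a single bond. Start with where these atoms sit in the reactant. It is a single five-membered ring, and going round it we meet C3, a nitrogen carrying one hydrogen, a ring oxygen, C7 and C5. C3 is the carbonyl carbon of an amide group: it bears O2 as its doubly bonded oxygen and is joined to the nitrogen and to C5. C7 is a methylene carbon bonded to the ring oxygen and to C5. C5 carries two methyl groups and has no hydrogen. At the saddle point the reacting atoms form a ring of four atoms. The product has two new rings that share C3: a three-membered ring of C3, O2 and C5, and a four-membered ring of C3, the nitrogen, the ring oxygen and C7. C3 now bears four single bonds, to O2, C5, C7 and the nitrogen, and C5 bears O2 beside its two methyl groups.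

Geometries from B3LYP-D3(BJ)/def2-SVP; on them electronic energies in the gas phase, barriers from the minimum at the reactant end of the path. From B3LYP/def2-SVP to B3LYP-D3(BJ)/def2-SVP this step's barrier goes from 96.5 kcal/mol to 97.1 kcal/mol: by +0.6 kcal/mol. That move has a median of -0.1 kcal/mol in its class (119 steps computed alike) and runs from -1.0 kcal/mol to +0.4 kcal/mol in eight of ten: this step lies over the upper end of that span. In the median the class hardly moves, by -0.1 kcal/mol: what matters is the allowance; for a next step computed alike expect the barrier at B3LYP-D3(BJ)/def2-SVP within 0.9 kcal/mol of its barrier at B3LYP/def2-SVP plus the class's median: it held in eight of ten or more of these steps. Taken as it is, this step's barrier at B3LYP/def2-SVP misses the one at B3LYP-D3(BJ)/def2-SVP by 0.6 kcal/mol; adding the median gives 96.4 kcal/mol and leaves 0.7 kcal/mol: within the allowance; here the barrier at B3LYP/def2-SVP taken as it is lies nearer than the sum; that allowance is the span's longer side from the median: a step can lie beyond the end nearer the median and within the allowance. This step belongs to the 119 steps counted.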